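In `C[C:7]#[N+:4][CH2-:8].C[C:5](C)=[CH:2]C(F)F>>C[C:7]1=[N:4][CH2:8][C:5](C)(C)[C@H:2]1C(F)F` we have to make two bonds, C7-C2 and C8-C5. C2-C5 drops to a single bond, and N4-C7 drops from a triple to a double bond. The product, `C[C:7]1=[N:4][CH2:8][C:5](C)(C)[C@H:2]1C(F)F`, is a five-membered ring. Let us look at what each molecule brings to the board. In `[CH2-:8][N+:4]#[C:7]C`, N4 stands between C7 and C8, and these two carbons become the ends that reach out to the other molecule. In `C[C:5](C)=[CH:2]C(F)F`, C5 carries two methyl groups, and C2 carries a hydrogen and a difluoromethyl group.

Now we make one change. The second member of the pair starts from `C[C:5](C)=[CH:2]C(F)(F)F`, where one hydrogen of that group has become a fluorine, giving a trifluoromethyl group on the same atom. The group is attached directly to C2, an atom that gains a bond, and C5 is one atom further along. What does this one swap do to the barrier? At the transition state, does either new bond stand apart from the other, and does that differ between the members? Where does each reaction end?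

A word on the energies before we go on: unless something else is named, an energy here is an electronic energy at ωB97M-V/def2-TZVP on geometries from B3LYP-D3(BJ)/def2-SVP in the gas phase and a barrier is counted from the separated molecules. In the calculation, from the trifluoromethyl member to the difluoromethyl member the barrier in electronic energy above the separated molecules at ωB97M-V/def2-TZVP//B3LYP-D3(BJ)/def2-SVP in the gas phase goes up by 1.3 kcal/mol, from 4.9 kcal/mol to 6.2 kcal/mol.

Next we go to the two transition states, and there we need a measure of progress: bond orders are Wiberg bond orders in the IAO basis, at B3LYP-D3(BJ)/def2-SVP. The group stands on C2. The bond to ask about next is C7-C2, and beside it C8-C5. We begin with the member we drew on the board: C8-C5 and C7-C2 are about equally far along at the transition state of the difluoromethyl member. Now we move across to the other one: at the transition state of the trifluoromethyl member, C8-C5 and C7-C2 are about equally far along. What about the shares of change and the evenness, set side by side? The two members are about the same in the mean share of their change in bond order that the two forming bonds have made, the share of its change in bond order that C7-C2 has made, the share of its change in bond order that C8-C5 has made and the synchronicity, all at the transition state. And where on the path do we stand at these saddle points? The transition state is early in both members.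

Where do the reactions end, once the ring is closed? The reaction energy in electronic energy between the separate, relaxed molecules of the two sides at ωB97M-V/def2-TZVP//B3LYP-D3(BJ)/def2-SVP in the gas phase for the trifluoromethyl member, -77.4 kcal/mol, and that for the difluoromethyl member, -77.3 kcal/mol, are about the same. Finally we put the barriers from the geometry optimisation next to each other: the barrier in electronic energy above the separated molecules at B3LYP-D3(BJ)/def2-SVP in the gas phase for the trifluoromethyl member, 0.8 kcal/mol, and that for the difluoromethyl member, 1.2 kcal/mol, are about the same.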